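Start with the drawing. In `Cl[C:4]#[N+:1][O-:6]` a chlorine sits on C4, and C4 is joined to N1, which carries O6. In `CCOC(=O)[C:9]#[CH:3]` the ester group sits on C9, and C3 carries a hydrogen. The whole step as drawn is `Cl[C:4]#[N+:1][O-:6].CCOC(=O)[C:9]#[CH:3]>>CCOC(=O)[c:9]1[c:4](Cl)[n:1][o:6][cH:3]1`. The step drawn here, read from left to right, is a 1,3-dipolar cycloaddition of a nitrile oxide to an alkyne. C4-C9 forms and O6-C3 forms. The product ring holds five atoms: C9, C4, N1, O6 and C3, with the ester group still on C9 and the chlorine still on C4.

How high should the climb be, going by structure alone? The forecaster reasoned that the ester group on C9 would pull electron density out of the alkyne. It reasoned that this would make the alkyne a good acceptor toward O6. The forecaster expected the largest acceptor coefficient on C3, and O6 should attack there. The forecaster thought the ester beside the new C4-C9 bond would add to the barrier. The forecaster judged that the chlorine on C4 would leave the barrier largely unchanged. The forecaster expected a strongly downhill reaction. It reasoned that two pi bonds would be traded for the two new ring bonds. It reasoned that the linear dipole would be used up and that a new ring would add to the release.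

Now the convention for these notes: the level is ωB97M-V/def2-TZVP//B3LYP-D3(BJ)/def2-SVP in the gas phase, the energies are given in electronic energy and a barrier is counted from the separated molecules, unless something else is named. The saddle point of this step comes with an 8.2 kcal/mol barrier at ωB97M-V/def2-TZVP//B3LYP-D3(BJ)/def2-SVP in the gas phase, in electronic energy, above the separated molecules. On the height of the climb, the blind forecast of 13.0 kcal/mol for the barrier in electronic energy above the separated molecules at ωB97M-V/def2-TZVP//B3LYP-D3(BJ)/def2-SVP in the gas phase was 4.8 kcal/mol too high.

Same saddle point, same geometries, other functionals and basis sets: the barrier in electronic energy above the separated molecules in the gas phase, always with the saddle point and the minima on both sides as optimised at B3LYP-D3(BJ)/def2-SVP, comes to 3.7 kcal/mol at B3LYP-D3(BJ)/def2-SVP, 11.4 kcal/mol at M06-2X/def2-TZVP, 6.4 kcal/mol at PBE0-D3(BJ)/def2-TZVP, 8.2 kcal/mol at ωB97X-D/def2-SVP and 8.2 kcal/mol at ωB97M-V/def2-TZVP. Now each one beside the geometry's own level. Set against B3LYP-D3(BJ)/def2-SVP, PBE0-D3(BJ)/def2-TZVP//B3LYP-D3(BJ)/def2-SVP raises the barrier, counted from the separated molecules, by 2.7 kcal/mol; both barriers are in electronic energy in the gas phase. Set against B3LYP-D3(BJ)/def2-SVP, ωB97X-D/def2-SVP//B3LYP-D3(BJ)/def2-SVP raises the barrier, counted from the separated molecules, by 4.5 kcal/mol; both barriers are in electronic energy in the gas phase. Set against B3LYP-D3(BJ)/def2-SVP, M06-2X/def2-TZVP//B3LYP-D3(BJ)/def2-SVP raises the barrier, counted from the separated molecules, by 7.7 kcal/mol; both barriers are in electronic energy in the gas phase.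

Where does the step lead? The path ends with a reaction energy of -95.3 kcal/mol at ωB97M-V/def2-TZVP//B3LYP-D3(BJ)/def2-SVP in the gas phase, in electronic energy, between the minima at the two ends of the path. The same path also has a reaction energy of -89.3 kcal/mol at B3LYP-D3(BJ)/def2-SVP in the gas phase, in electronic energy, between the minima at the two ends of the path. The step also comes with a reaction energy of -99.1 kcal/mol at ωB97M-V/def2-TZVP//B3LYP-D3(BJ)/def2-SVP in the gas phase, in electronic energy, between the separate, relaxed molecules of the two sides. The blind forecast of -66.0 kcal/mol for the reaction energy in electronic energy between the separate, relaxed molecules of the two sides at ωB97M-V/def2-TZVP//B3LYP-D3(BJ)/def2-SVP in the gas phase was 33.1 kcal/mol too high.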